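Bonds to make and break in `O=[C:3]=[CH:7]/[CH:5]=[C:9](/OC(F)(F)F)[CH:4]=[CH2:8]>>O=[C:3]1[CH2:8][CH:4]=[C:9](OC(F)(F)F)[CH:5]=[CH:7]1`: the one bond to make is C3-C8, and no bond is broken outright. Every other change is a change of bond order along the chain. C3-C7 drops to a single bond, C5-C9 drops to a single bond and C4-C8 drops to a single bond. C7-C5 rises to a double bond and C9-C4 rises to a double bond.

Now the chain itself, end to end. C3 is the ketene carbon: it has just two neighbours, its oxygen and C7. C7 and C5 each carry one hydrogen and are joined by a single bond as drawn. C5 and C9 share a double bond, and C9 holds the trifluoromethoxy group and C4. C4 carries one hydrogen, and C8 is the methylene end. So the six carbons run C3, C7, C5, C9, C4, C8, with three double bonds separated by two single bonds. As drawn, C7 and C4 stand on the same side of the double bond between C5 and C9, and the trifluoromethoxy group stands opposite C7, so the chain ends C3 and C8 can meet.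

Electron book-keeping: the chain holds three carbon-carbon double bonds in the reactant and two in the product, and the pair left over ends up in C3-C8. No hydrogen moves. C8 keeps its two hydrogens and becomes a ring methylene between C3 and C4. C3 takes C8 as its third neighbour and keeps its double bond to oxygen. The product ring is six-membered, with C3 as the carbonyl carbon, C5 and C7 joined by a double bond, C4 and C9 joined by another, and the trifluoromethoxy group still on C9.

All of this is one step, so one saddle point. How high is it?

Energies are electronic, at B3LYP-D3(BJ)/def2-SVP; the barrier is counted from the minimum at the reactant end of the path; each number in a solvent rests on single points at the gas-phase geometries and is set against the gas phase; 0.5 kcal/mol or less counts as about the same. For this ring closure the calculation finds a barrier of 7.4 kcal/mol in the gas phase. In acetonitrile the conductor-like model lowers the barrier by 0.1 kcal/mol and SMD lowers it by 0.3 kcal/mol: both count as about the same as in the gas phase. In toluene the conductor-like model lowers the barrier by 0.1 kcal/mol and SMD lowers it by 0.4 kcal/mol: both count as about the same as in the gas phase. In the conductor-like model the barrier comes out about the same in acetonitrile and in toluene: 0.0 kcal/mol apart. Charges are IAO charges. The labelled atoms are the six chain carbons C3, C7, C5, C9, C4 and C8 as drawn, and at them C3-C8 forms, C7-C5 and C9-C4 rise to double bonds, and C3-C7, C5-C9 and C4-C8 drop to single bonds. Signs aside, the labelled atoms bear 0.17 e less charge at the transition state than at the reactant end of the path. Of every 100 steps computed alike whose labelled atoms bear over 0.10 e less charge, signs aside, at the transition state, acetonitrile in the conductor-like model lowers the barrier in 31, leaves it about the same in 35 and raises it in 34: this step is one of the 35 with about the same barrier; in SMD acetonitrile leaves this step's barrier about the same.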